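Notes to self on this cycloaddition, starting from the drawings. The diene is `CC1=CCC=C1`, with labels `C[C:8]1=[CH:9]C[CH:7]=[CH:2]1`. It is a five-membered carbon ring holding two double bonds, C8-C9 and C7-C2, joined through C8-C2. C8 carries a methyl group. C9 and C7 each sit next to the ring's methylene carbon. The other partner is `O=C/C=C/Cl`, with labels `O=C/[CH:4]=[CH:1]/Cl`. Its double bond is C1-C4, with chlorine on C1 and the aldehyde group on C4, the two drawn trans to each other.

The whole step is `C[C:8]1=[CH:9]C[CH:7]=[CH:2]1.O=C/[CH:4]=[CH:1]/Cl>>C[C:8]1=[CH:2][C@H:7]2C[C@@H:9]1[C@@H:1](Cl)[C@@H:4]2C=O`. Two new bonds are needed: C9-C1 forms and C7-C4 forms. This puts the chlorine-bearing carbon on the diene end next to the methyl-bearing C8, and the aldehyde-bearing carbon on the other end. C9-C8 drops to a single bond, C2-C7 drops to a single bond, and C1-C4 drops to a single bond. C8-C2 rises to a double bond. The product `C[C:8]1=[CH:2][C@H:7]2C[C@@H:9]1[C@@H:1](Cl)[C@@H:4]2C=O` is bicyclic, with the methylene carbon as a bridge between C9 and C7.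

At the saddle point the reacting atoms form a ring of six atoms, the diene is s-cis as its ring demands, and the approach is exo. The saddle point and the minima on both sides were optimised at B3LYP-D3(BJ)/def2-SVP in the gas phase; each other level is a single point on those structures.

Open questions for later me: how high is the barrier at the geometry's own level, and by how much does the number differ at each other level?

Convention before any energy: what follows is electronic energy at B3LYP-D3(BJ)/def2-SVP in the gas phase wherever nothing else is named, with each barrier counted from the separated molecules.

Shifts come ahead of the barriers, taking the other levels one by one. To begin, set against B3LYP-D3(BJ)/def2-SVP, PBE0-D3(BJ)/def2-TZVP//B3LYP-D3(BJ)/def2-SVP raises the barrier, counted from the separated molecules, by 2.2 kcal/mol, both in electronic energy in the gas phase. For the next one, set against B3LYP-D3(BJ)/def2-SVP, ωB97M-V/def2-TZVP//B3LYP-D3(BJ)/def2-SVP raises the barrier, counted from the separated molecules, by 7.3 kcal/mol, both in electronic energy in the gas phase. And for the remaining one, set against B3LYP-D3(BJ)/def2-SVP, ωB97X-D/def2-SVP//B3LYP-D3(BJ)/def2-SVP raises the barrier, counted from the separated molecules, by 4.5 kcal/mol, both in electronic energy in the gas phase.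

Now the barriers themselves, same order. The reference point is a 6.4 kcal/mol barrier in electronic energy above the separated molecules at B3LYP-D3(BJ)/def2-SVP in the gas phase. The calculation then gives an 8.6 kcal/mol barrier in electronic energy above the separated molecules at PBE0-D3(BJ)/def2-TZVP//B3LYP-D3(BJ)/def2-SVP in the gas phase. Next in line stands a 13.6 kcal/mol barrier in electronic energy above the separated molecules at ωB97M-V/def2-TZVP//B3LYP-D3(BJ)/def2-SVP in the gas phase. The list closes with a 10.9 kcal/mol barrier in electronic energy above the separated molecules at ωB97X-D/def2-SVP//B3LYP-D3(BJ)/def2-SVP in the gas phase.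

Reaction energies get their own paragraph. How much energy separates the two sides? The geometry's own level yields a reaction energy in electronic energy between the separate, relaxed molecules of the two sides at B3LYP-D3(BJ)/def2-SVP in the gas phase that comes to -29.6 kcal/mol. The single points come out as a reaction energy in electronic energy between the separate, relaxed molecules of the two sides at PBE0-D3(BJ)/def2-TZVP//B3LYP-D3(BJ)/def2-SVP in the gas phase that comes to -32.6 kcal/mol. Then there is a reaction energy in electronic energy between the separate, relaxed molecules of the two sides at ωB97M-V/def2-TZVP//B3LYP-D3(BJ)/def2-SVP in the gas phase that comes to -31.9 kcal/mol. The remaining entry is a reaction energy in electronic energy between the separate, relaxed molecules of the two sides at ωB97X-D/def2-SVP//B3LYP-D3(BJ)/def2-SVP in the gas phase that comes to -36.3 kcal/mol.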